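`[CH2:4]1[CH2:2][N:6]([CH2:3][CH2:1][NH:7]1)S(N(c1cnccc1)Cc1c(cc(cc1)-c1oc(nn1)C(F)(F)F)F)(=O)=O`

Start with what hangs off the ring. N6 carries a sulfonyl group, and past the sulfur comes another nitrogen, which holds a pyridine ring and a benzyl group. That benzyl ring has a fluorine beside its methylene attachment, and across from that attachment sits an oxadiazole capped with a trifluoromethyl group. All of this long arm enters the ring through N6. On the opposite side, N7 carries nothing but H7.

Here's the whole thing: `[CH2:4]1[CH2:2][N:6]([CH2:3][CH2:1][NH:7]1)S(N(c1cnccc1)Cc1c(cc(cc1)-c1oc(nn1)C(F)(F)F)F)(=O)=O`

The moving part is the ring itself, C3-C1-N7-C4-C2-N6, closed by the bond from N6 back to C3. C1, C2, C3 and C4 are plain methylene carbons: C2 and C3 are bonded to N6, and C1 and C4 are bonded to N7.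

The motion is a piperazine ring moving out of its chair.

No bond breaks anywhere along the way, and the arm on N6 simply rides along with the ring.

A neural network potential named OrbMol v2 supplied both geometries and energies.

Questions to settle before reading any energies. Which way does H7 point in the starting chair? What shape does the ring reach at the end of this step? Does N6 go flat at the top, and does it stay flat afterwards? Does the ring pucker more as it moves, or does that only happen after the top?

The chair is the one in which H7 on N7 is axial. A chair stands at the start and a twist-boat at the end. The sum of the three bond angles at N6 goes from about 345° in the chair to 360° at the top and to about 350° in the twist-boat. The ring's puckering amplitude is 0.55 Å in the chair, 0.55 Å at the top and 0.71 Å in the twist-boat.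

Those are the shapes at the key points of the path, and they came from the same calculation as the energies.

The potential aims to copy ωB97M-V with def2-TZVPD.

Now for the cost of the step, starting from the chair.

The measure is gas-phase electronic energy, from the first minimum, except where stated.

Leaving the chair takes a climb of 8.9 kcal/mol in electronic energy to the saddle point.

The path started from a single initial conformer.

Free energy puts the same step at 8.8 kcal/mol as the free energy of activation at 298 K (low modes treated after Grimme). Counted from the start, the final form is 4.7 kcal/mol higher in electronic energy. In free energy at 298 K the end lies at 4.7 kcal/mol against the start. From the twist-boat, the saddle point sits at 4.2 kcal/mol in electronic energy for the reverse step.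

That's where these notes stop, with the ring in the twist-boat.

The step ends before the other chair, which was left out.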